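For `N#Cc1cccc([C:5]2=[C:9](C(F)(F)F)[CH2:2][S:4](=O)(=O)[CH2:8]2)c1>>N#Cc1cccc([C:5]([C:9](C(F)(F)F)=[CH2:2])=[CH2:8])c1.O=[S:4]=O`, the bonds to settle are C2-S4 and C8-S4: both break, no bond has to be made between atoms that start apart, and S4 departs with its two oxygens as sulfur dioxide. The reactant is a five-membered ring of four carbons and one sulfur, with one carbon-carbon double bond in it. S4 is that sulfur, a ring atom carrying two oxo oxygens, and its ring neighbours are the methylene carbons C2 and C8. The other two ring atoms, C9 and C5, are the carbons of the double bond; C9 is joined to C2 and C5 to C8. C9 carries a trifluoromethyl group. C5 carries a phenyl ring, and that phenyl ring has a cyano group meta to the carbon attached to C5. Neither C2 nor C8 has any substituent besides its two hydrogens. On the carbon side C2-C9 rises to a double bond, C5-C8 rises to a double bond and C9-C5 drops to a single bond. The organic product is an open-chain diene: the ring is gone, C2 and C8 are now its two methylene ends, and C9 and C5 are its inner carbons.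

Of this reaction's class 32 reactions are computed by us and summarised on a card (the numbers of one class's reactions, counted together); each is, as drawn, a cheletropic loss of sulfur dioxide from a 3-sulfolene to a diene; all of them start from a 3,4-disubstituted 3-sulfolene with a methoxy, methoxycarbonyl, phenyl or trifluoromethyl group on a double-bond carbon of the ring; each holds 14 to 20 non-hydrogen atoms in all. Among the card's reactions the group on the other double-bond carbon changes. All energies here are electronic, at ωB97M-V/def2-TZVP//B3LYP-D3(BJ)/def2-SVP in the gas phase, and a barrier is measured from the minimum at the reactant end of the path. With 33.7 kcal/mol as their median, eight of ten of the card's barriers fall between 33.2 kcal/mol and 35.6 kcal/mol. On its own members, one left out at a time, the card's estimate errs by 1.3 kcal/mol on the mean and stays within two kcal/mol for 81% of them. This reaction's own estimate, made without it, is 33.7 kcal/mol. The calculation on this reaction itself puts the barrier at 33.6 kcal/mol. That lies inside the span of the card's middle eight tenths. The estimate stands 0.1 kcal/mol too high, which is smaller than the 1.3 kcal/mol that the card errs by on the mean. The two breaking bonds go by length on the card: the shorter of each reaction with the shorter ones, the longer with the longer; at the saddle point, eight of ten of the card's reactions show the shorter breaking bond (C8-S4 here) at 2.09 Å to 2.30 Å; estimate 2.23 Å, calculation 2.20 Å; eight of ten of the card's reactions show the longer breaking bond (C2-S4 here) at 2.35 Å to 2.45 Å; estimate 2.40 Å, calculation 2.43 Å.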